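Let us put the reactant on the board and read it slowly. We have `C#[C:3][C:8](=O)C/[C:5](C)=[CH:7]/N`. C8 is a ketone carbon. On one side it carries C3, the inner carbon of a terminal alkyne; on the other side it carries a methylene group. That methylene leads on to C5, an alkene carbon with a methyl group on it, and C5 is double-bonded to C7, which bears one hydrogen and the amino group. So the carbonyl carbon and the alkene are separated by a single methylene.

Now the product, `C#[C:3][CH:7](N)[C:5]1(C)C[C:8]1=O`. C8 is still a carbonyl carbon, but it now sits in a three-membered ring made of C8, the methylene and C5. The methyl group stays on C5. The alkynyl group has left the carbonyl carbon and is found on C7, next to the amino group.

Reading the two drawings against each other, we get the bond list. C8-C5 forms, and that closes the small ring. C7-C3 forms, which puts the alkyne carbon on its new neighbour. C8-C3 breaks. C5-C7 drops to a single bond. The four reacting atoms C8, C5, C7 and C3 make up a ring of four at the transition state.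

What do we want to know? Where along the path does the transition state lie? Does the ring closure at C8 come with the departure of the alkynyl group, or are the two events separated? And how high is the climb?

Two conventions, so that the numbers mean something. For the bonds, the bond orders are of Wiberg's kind, in the IAO basis. For the energies, what follows is electronic energy at B3LYP-D3(BJ)/def2-SVP in the gas phase wherever nothing else is named, with each barrier counted from the minimum at the reactant end of the path.

We walk from the reactant end and stop where we can look at the distance between the carbonyl carbon and C5, at the gap between C7 and the alkyne carbon, and at the bond that still holds the alkynyl group. In the calculation, 23% into the stretch of the path in which the bonds change, the electronic energy at B3LYP-D3(BJ)/def2-SVP in the gas phase stands at 37.9 kcal/mol above the minimum at the reactant end of the path; C8-C5 is 1.95 Å long (bond order 0.22), C7-C3 is 2.23 Å long (0.09), C8-C3 is 1.49 Å long (0.97).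

Next we ask for the top of the path. Here the transition state comes at 61% of the stretch of the path in which the bonds change. Its height on the path is a barrier in electronic energy above the minimum at the reactant end of the path at B3LYP-D3(BJ)/def2-SVP in the gas phase that comes to 74.2 kcal/mol. A single-point energy on the same geometries gives a barrier in electronic energy above the minimum at the reactant end of the path at ωB97M-V/def2-TZVP//B3LYP-D3(BJ)/def2-SVP in the gas phase that comes to 76.4 kcal/mol.

Beyond the top, the thing to look at is the alkynyl carbon between its old partner C8 and its new partner C7, along with the bond of the three-membered ring. On the product side, 74% into the stretch of the path in which the bonds change, the electronic energy at B3LYP-D3(BJ)/def2-SVP in the gas phase stands at 68.1 kcal/mol above the minimum at the reactant end of the path; C8-C5 is 1.53 Å long (bond order 0.84), C7-C3 is 1.69 Å long (0.77), C8-C3 is 1.88 Å long (0.35).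

That leaves the question about C8, which takes on one carbon and gives up another. For these two bonds the computed path has a sequence: along the path C8-C5 changes before C8-C3.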